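Start with what hangs on the reacting atoms. In the enone `C/[CH:4]=[CH:6]\[C:2](=[O:1])CC` the carbonyl carbon C2 carries an ethyl group and the oxygen O1. Next to C2 stands C6, which carries only a hydrogen, and C6 is double-bonded to C4, which carries a methyl group. In propene `[CH2:3]=[CH:7]C` C7 carries a methyl group, while C3 is a bare methylene end.

The reaction as drawn is `CC[C:2](/[CH:6]=[CH:4]\C)=[O:1].C[CH:7]=[CH2:3]>>CC[C:2]1=[CH:6][C@@H:4](C)[C@H:7](C)[CH2:3][O:1]1`. The step drawn here, read from left to right, is a hetero-Diels-Alder reaction of a heterodiene with an alkene. Two bonds form, C4-C7 and O1-C3. C2-O1 drops to a single bond and C6-C2 rises to a double bond. C4-C6 and C7-C3 each drop to a single bond. The product `CCC1=C[C@@H](C)[C@H](C)CO1` has a six-membered ring with one oxygen in it.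

The forecaster reasoned from the structures alone. The forecaster reasoned that C4 would be the electrophilic carbon of the enone. It reasoned that C7, the carbon with the methyl group, would be the better donor site, which is probably mistaken: in propene that site is the methylene end, C3. The forecaster expected C4-C7 to form ahead of O1-C3. The forecaster argued that the carbon-oxygen bond would be the weaker one and would close after the carbon-carbon bond. It expected one stage, with no intermediate on the path. The forecaster reasoned that a simple alkene would be a poor partner for a simple enone, with no strong activating groups on either. It expected the barrier to be set by that poor match. The forecaster judged that the transition state would be central.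

Now to the calculation, where energies are given in electronic energy at B3LYP-D3(BJ)/def2-SVP in the gas phase and a barrier is counted from the complex of the two partners, unless something else is named. The bond orders are of Wiberg's kind, in the IAO basis.

Where does the transition state lie on the path? The transition state is reached at 48% of the stretch of the path in which the bonds change. The atoms to watch there are C4, C7, O1 and C3. 48% into the stretch of the path in which the bonds change, the electronic energy at B3LYP-D3(BJ)/def2-SVP in the gas phase stands at 28.4 kcal/mol above the complex of the two partners; C4-C7 is 2.07 Å long (bond order 0.45), O1-C3 is 2.11 Å long (0.33). Next, the character of that point. The blind forecast that the transition state would be central holds: judged by how far the bond changes have come at the transition state, 41% on average (under 40% early, over 60% late), the transition state is central; the per cent of the stretch says where it lies on the way, which is another measure.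

How high is the climb? One answer is a 33.2 kcal/mol barrier in electronic energy above the complex of the two partners at ωB97M-V/def2-TZVP//B3LYP-D3(BJ)/def2-SVP in the gas phase. On the path itself the answer is a 28.4 kcal/mol barrier in electronic energy above the complex of the two partners at B3LYP-D3(BJ)/def2-SVP in the gas phase. The blind forecast of 31.0 kcal/mol for the barrier in electronic energy above the complex of the two partners at B3LYP-D3(BJ)/def2-SVP in the gas phase came out 2.6 kcal/mol too high.

Now the sequence. The blind forecast that C4-C7 would change before O1-C3 along the path has the numbers leaning in its favour: they put C4-C7 ahead, though not by enough on every measure for a firm call. How many stages does the path run in? The forecast that the path would run in one stage holds: the path has a single stage.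

Back to C4-C7 and O1-C3, this time past the transition state. 97% into the stretch of the path in which the bonds change, the electronic energy at B3LYP-D3(BJ)/def2-SVP in the gas phase stands at 5.2 kcal/mol below the complex of the two partners; C4-C7 is 1.60 Å long (bond order 0.94), O1-C3 is 1.62 Å long (0.85). From the point at 97% of that stretch the energy has 17.8 kcal/mol yet to fall to the minimum at the product end of the path. The calculation arrives at a reaction energy that comes to -23.0 kcal/mol in electronic energy between the minima at the two ends of the path at B3LYP-D3(BJ)/def2-SVP in the gas phase.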